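The ring in which the bonds change has five atoms at the transition state of this reaction: `Fc1ccccc1[C:9]#[N+:2][O-:5].C/[CH:4]=[CH:1]/C=O>>C[C@H:4]1[O:5][N:2]=[C:9](c2ccccc2F)[C@@H:1]1C=O`. Three of those atoms, C9, N2 and O5, come from the nitrile oxide `[O-:5][N+:2]#[C:9]c1ccccc1F`, where they stand in a row, with a triple bond between C9 and N2, a positive formal charge on N2 and a negative one on O5. The other two, C1 and C4, are the carbons of the double bond in the unsaturated aldehyde `C/[CH:4]=[CH:1]/C=O`. C9 carries the fluorophenyl ring, C4 carries the methyl group, and C1 carries the aldehyde group. In this transition state the aldehyde's carbonyl group is s-trans to the reacting C1-C4 double bond.

What has to happen? For a synthetic chemist this is a way to build an isoxazoline, so start from the product `C[C@H:4]1[O:5][N:2]=[C:9](c2ccccc2F)[C@@H:1]1C=O` and read its connections. C9 is now bonded to C1 and O5 is now bonded to C4, so the two ends of the three-atom row have each found a carbon of the alkene. The opposite pairing, C9 on C4, gives a different product, and it is not the one drawn here. Counted as drawn, the product ring has five members: O5, N2, C9, C1 and C4. N2 and C9 keep a double bond in that ring, and C1 and C4 are joined by a single bond.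

Energies are electronic, at B3LYP-D3(BJ)/def2-SVP; the barrier is counted from the complex of the two partners; each number in a solvent rests on single points at the gas-phase geometries and is set against the gas phase; 0.5 kcal/mol or less counts as about the same. For this ring closure the calculation gives a barrier of 15.9 kcal/mol in the gas phase. The fluorophenyl ring stays on C9 throughout, intact as drawn. In the conductor-like model acetonitrile raises the barrier by 0.1 kcal/mol and toluene raises it by 0.1 kcal/mol: both count as about the same as in the gas phase. The aldehyde group likewise stays on C1, intact as drawn. In SMD acetonitrile leaves the barrier unchanged to the tenth of a kcal/mol and toluene raises it by 0.4 kcal/mol: both count as about the same as in the gas phase. The methyl group remains on C4, which is now a ring carbon bonded to O5. Which of the two continuum models is used, the conductor-like one or SMD, moves the barrier by no more than 0.5 kcal/mol for either solvent. The product as drawn carries no formal charges on N2 or O5. The charges are IAO charges. The labelled atoms are C9, N2 and O5 of the nitrile oxide and C1 and C4 of the aldehyde partner; at them C9-C1 and O5-C4 form, C9-N2 goes from a triple to a double bond, and C1-C4 drops to a single bond. The labelled atoms bear 0.12 e less charge, whatever its sign, at the transition state than at the reactant end of the path. Take 100 steps computed alike whose labelled atoms bear over 0.10 e less charge, signs aside, at the transition state: acetonitrile in the conductor-like model lowers the barrier in 31 of them, leaves it about the same in 36 and raises it in 33; this step is among the 36 with about the same barrier; in SMD acetonitrile leaves this step's barrier about the same.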